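`C[CH:7]=[CH2:1].C=[N:5][CH:9](ON)[OH:3]>>C=[N:5][CH:7](C)[CH3:1].NO[CH:9]=[O:3]`

Of the four bonds that form or break in this drawing, has the bond between the hydroxyl oxygen and its hydrogen come furthest at the transition state?

The partners are propene, `C[CH:7]=[CH2:1]`, and `C=[N:5][CH:9](ON)[OH:3]`, a carbon bearing a hydroxyl group, an aminooxy group and a methylene imine nitrogen. The products are `C=[N:5][CH:7](C)[CH3:1]` and the formate ester `NO[CH:9]=[O:3]`. C1-H3 and C7-N5 form; H3-O3 and N5-C9 break. The reacting atoms form a ring of six atoms at the transition state. In the computed path each end of the path is one complex in which the molecules lie side by side.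

Bond by bond, the Wiberg order (IAO basis, at B3LYP-D3(BJ)/def2-SVP) at the reactant end of the path, then at the transition state, then at the product end: C1-H3 0.02, 0.48, 0.97; C7-N5 0.00, 0.42, 0.99; H3-O3 0.80, 0.38, 0.00; N5-C9 0.96, 0.84, 0.02; C9-O3 1.03, 1.19, 1.78; C7-C1 1.94, 1.30, 1.00.

H3-O3 is the hydroxyl bond, and N5-C9 joins the imine nitrogen to the carbon that bears the hydroxyl group; at the transition state H3-O3, which breaks, has gone through 52% of its change in bond order, the most among the bonds that form or break, and N5-C9, which breaks, through 12%, the least.

Over the bonds that form or break (C1-H3, C7-N5, H3-O3 and N5-C9), and not over those that only change their order, the synchronicity at the transition state comes to 0.77; at 1 all of them would have gone through the same share of their change in bond order.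

The IAO charges on the named atoms, at B3LYP-D3(BJ)/def2-SVP, in e, again at the reactant end of the path, the transition state and the product end: H3 0.34, 0.26, 0.13; O3 -0.52, -0.59, -0.45; C9 0.38, 0.39, 0.40; N5 -0.28, -0.15, -0.25; C7 -0.10, 0.08, 0.03; C1 -0.31, -0.49, -0.38.

C1 is the terminal methylene carbon of propene, the atom to which the hydroxyl hydrogen H3 is transferred; among the named atoms C1 has become more negative by 0.18 e on the way to the transition state, more than any other. Its neighbour C7 is the inner alkene carbon, which bears the methyl group and becomes bonded to the imine nitrogen N5; on the way to the transition state C7 has become more positive by 0.18 e: the largest such shift among the named atoms.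

The Wiberg orders of an atom's own changing bonds, summed at the reactant end of the path, then at the transition state, then at the product end: C1 (C1-H3 and C7-C1): 1.96, 1.78, 1.97, with its lowest value at the transition state; C7 (C7-N5 and C7-C1): 1.94, 1.72, 1.99, with its lowest value at the transition state.

For this transfer of hydrogen and imine nitrogen to the alkene carbons, the calculation gives a 40.6 kcal/mol barrier in electronic energy above the separated molecules at ωB97M-V/def2-TZVP//B3LYP-D3(BJ)/def2-SVP in the gas phase.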